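Bonds to make, from `O=c1o[cH:3][cH:7][cH:1][cH:4]1.CC(C)(C)[C:8]#[CH:5]>>CC(C)(C)[C:8]1=[CH:5][C@H:4]2C(=O)O[C@@H:3]1[CH:7]=[CH:1]2`: C4-C5 forms and C3-C8 forms, and nothing drawn breaks outright. The other drawn changes: C5-C8 goes from triple to double, C1-C7 rises to a double bond, and C4-C1 and C7-C3 each drop to a single bond. Reading the labels: C3 carries the ring oxygen, C4 carries the carbonyl carbon, C8 carries the tert-butyl group and C5 its hydrogen. The carbonyl carbon and the ring oxygen stay on as a bridge between C3 and C4.

The step drawn here, read from left to right, is a Diels-Alder reaction of a 2-pyrone with an alkyne.

Questions for these notes. How high is the saddle point between these two ends? What exactly does the word barrier stand for here? How far apart do the values lie once the kind of energy changes?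

Convention for what comes next: energies are given in electronic energy at ωB97M-V/def2-TZVP//B3LYP-D3(BJ)/def2-SVP in the gas phase, unless something else is named, and a barrier is counted from the separated molecules. The calculation gives a barrier in electronic energy above the separated molecules at ωB97M-V/def2-TZVP//B3LYP-D3(BJ)/def2-SVP in the gas phase that comes to 24.1 kcal/mol. Every number below belongs to this one saddle point, so now I walk through the kinds of energy in turn.

With zero-point energy included, the saddle point stands at a barrier in electronic energy with zero-point energy above the separated molecules at ωB97M-V/def2-TZVP//B3LYP-D3(BJ)/def2-SVP in the gas phase that comes to 25.0 kcal/mol. As a shift, going from electronic energy to electronic energy with zero-point energy at B3LYP-D3(BJ)/def2-SVP in the gas phase moves the barrier, counted from the separated molecules, by 0.9 kcal/mol, which counts as about the same.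

Enthalpy is the next stop, and for it there is a barrier in enthalpy above the separated molecules at ωB97M-V/def2-TZVP//B3LYP-D3(BJ)/def2-SVP in the gas phase that comes to 24.5 kcal/mol. Again as a shift, going from electronic energy to enthalpy at B3LYP-D3(BJ)/def2-SVP in the gas phase moves the barrier, counted from the separated molecules, by 0.4 kcal/mol, which counts as about the same.

Then the big change of quantity. The free energy of activation is the difference in Gibbs energy between the saddle point and the separated molecules, the quantity that transition-state theory places in the exponent of the rate constant.

With harmonic modes throughout, the computed value is a barrier in free energy (harmonic, 1 atm) above the separated molecules at ωB97M-V/def2-TZVP//B3LYP-D3(BJ)/def2-SVP in the gas phase that comes to 37.5 kcal/mol. Written as a shift, going from electronic energy to free energy (harmonic, 1 atm) at B3LYP-D3(BJ)/def2-SVP in the gas phase raises the barrier, counted from the separated molecules, by 13.4 kcal/mol.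

Next comes the treatment of low modes. Here the calculation has a barrier in free energy (low modes after Grimme, 1 atm) above the separated molecules at ωB97M-V/def2-TZVP//B3LYP-D3(BJ)/def2-SVP in the gas phase that comes to 38.1 kcal/mol. The matching shift: going from electronic energy to free energy (low modes after Grimme, 1 atm) at B3LYP-D3(BJ)/def2-SVP in the gas phase raises the barrier, counted from the separated molecules, by 14.0 kcal/mol.

The standard state is the remaining choice, and it applies to both treatments. The harmonic version becomes a barrier in free energy (harmonic, 1 M) above the separated molecules at ωB97M-V/def2-TZVP//B3LYP-D3(BJ)/def2-SVP in the gas phase that comes to 35.6 kcal/mol. The version with the low modes treated becomes a barrier in free energy (low modes after Grimme, 1 M) above the separated molecules at ωB97M-V/def2-TZVP//B3LYP-D3(BJ)/def2-SVP in the gas phase that comes to 36.2 kcal/mol. For that last one, going from electronic energy to free energy (low modes after Grimme, 1 M) at B3LYP-D3(BJ)/def2-SVP in the gas phase raises the barrier, counted from the separated molecules, by 12.1 kcal/mol.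

Where does the step lead? The step has a reaction energy in electronic energy between the minima at the two ends of the path at B3LYP-D3(BJ)/def2-SVP in the gas phase that comes to -29.2 kcal/mol. It also has a reaction energy in electronic energy between the minima at the two ends of the path at ωB97M-V/def2-TZVP//B3LYP-D3(BJ)/def2-SVP in the gas phase that comes to -33.6 kcal/mol.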